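A: The forecaster could see the structures, the bonds that change, the level and the medium.

B: And what stayed hidden from it?

A: Every calculated number, energies and distances alike. The step as drawn is `O=[C:6]1[CH2:4][CH:1]=[CH:8][C@H:2](c2ccc(C(F)(F)F)cc2)[O:3]1>>O=[C:6]=[O:3].FC(F)(F)c1ccc(/[CH:2]=[CH:8]\[CH:1]=[CH2:4])cc1`. As drawn, from left to right, this step is a retro-hetero-Diels-Alder loss of carbon dioxide from a 3,6-dihydro-2-pyranone to a diene.

B: Read the lactone ring for me. Which atoms does it hold?

A: Six: C6, C4, C1, C8, C2 and O3. C6 carries the carbonyl oxygen and is bonded to C4 and O3. C4 is a methylene carbon bonded to C1, and C1 and C8 share the ring double bond. C2 joins C8 to O3 and bears the aryl ring with its trifluoromethyl group.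

B: What has to change on the way to the products?

A: C4-C6 breaks and C2-O3 breaks. O3-C6 rises to a double bond, which leaves carbon dioxide, `O=[C:6]=[O:3]`, with C6 and O3 in it. C4-C1 and C8-C2 each rise to a double bond, and C1-C8 drops to a single bond, which gives the diene `[CH2:4]=[CH:1]/[CH:8]=[CH:2]\c1ccc(C(F)(F)F)cc1`. The aryl ring stays on C2 in that diene.

B: What did the forecaster make of the two breaking bonds?

A: The forecaster reasoned that any partial positive or radical character at C2 would be stabilized by the aryl ring through conjugation. The forecaster argued that O3 could accept the electron pair and begin the second carbonyl bond of carbon dioxide. The forecaster thought that C4-C6 would get no comparable help as a plain bond between a methylene carbon and the carbonyl carbon. It concluded that the carbon-oxygen bond would be stretched far beyond the carbon-carbon bond, and it guessed a distance for each.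

B: And the overall position of the saddle point?

A: The forecaster judged that both bonds would be broken to a like degree and that the saddle point would be central.

B: What about the height of the barrier?

A: The forecaster reasoned that the gain of conjugation in the aryl diene would pull the barrier down. It expected the stability of carbon dioxide to pull the same way. Both effects would count against a purely hydrocarbon case, and the forecaster guessed one figure for the barrier from them.

B: Take the carbon-carbon bond now. What does the calculation have for it?

A: The optimised path runs from C4-C6 measuring 1.52 Å at the reactant end of the path to C4-C6 measuring 1.78 Å at the transition state. The forecast of 1.95 Å for C4-C6 is 0.17 Å longer than the calculated value.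

B: Now the carbon-oxygen bond.

A: That one runs from C2-O3 measuring 1.44 Å at the reactant end of the path to C2-O3 measuring 2.24 Å at the transition state. The forecast of 2.20 Å for C2-O3 is 0.04 Å shorter than the calculated value and counts as a hit.

B: Which scale comes after the distances?

A: By bond order is meant the Wiberg bond order in the IAO basis, by charge the IAO charge, at B3LYP-D3(BJ)/def2-SVP. The computed structure shows C4-C6 with a bond order of 0.61 at the transition state and C2-O3 with a bond order of 0.24. Beside these stand C4-C1 with a bond order of 1.29, C8-C2 with a bond order of 1.41 and O3-C6 with a bond order of 1.52. Next comes C1-C8 with a bond order of 1.46.

B: How do the two breaking bonds compare on their own scales of change?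

A: C4-C6 has made 37% of its change in bond order, and C2-O3 has made 74% of its change in bond order. Along the path C4-C6 lags behind C2-O3, with a synchronicity of 0.66 at the transition state. The two bonds are thus broken less evenly than in the forecaster's guess of a like degree. On average the two breaking bonds stand at 56% of their change in bond order at the transition state. The blind forecast that the transition state would be central holds: the saddle point is central.

B: That leaves the energy. How is it counted?

A: Barriers are counted from the minimum at the reactant end of the path; unless something else is named they are given in electronic energy, in the gas phase, at ωB97M-V/def2-TZVP//B3LYP-D3(BJ)/def2-SVP.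

B: What about the overall step?

A: For the overall step the calculation has a 0.9 kcal/mol reaction energy in electronic energy between the minima at the two ends of the path at ωB97M-V/def2-TZVP//B3LYP-D3(BJ)/def2-SVP in the gas phase.

B: And the climb?

A: The climb comes out as a 45.9 kcal/mol barrier in electronic energy above the minimum at the reactant end of the path at ωB97M-V/def2-TZVP//B3LYP-D3(BJ)/def2-SVP in the gas phase. The blind forecast of 33.0 kcal/mol for the barrier in electronic energy above the minimum at the reactant end of the path at ωB97M-V/def2-TZVP//B3LYP-D3(BJ)/def2-SVP in the gas phase lies 12.9 kcal/mol under the calculated value.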